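How high is the climb when this ring gives off hydrogen, and do its bonds move one after the other?

Let us read the drawing together: `C[C:5]1=[C:9](Oc2ccccc2)[CH2:3]O[CH2:8]1>>C[c:5]1[c:9](Oc2ccccc2)[cH:3]o[cH:8]1.[H][H]`. The reacting carbons are C3 and C8, and the ring oxygen stands between them. C3 bears H3 and is bonded to C9, which carries the phenoxy group. C8 bears H8 and is bonded to C5, which carries the methyl group. C5 and C9 are the two carbons of the ring's double bond in the reactant. So neither substituent stands on a reacting carbon; each stands next to one. As drawn, H3-C3 and C8-H8 break, and H3-H8 forms.

As drawn, from left to right, this step is a loss of dihydrogen from a five-membered ring (a 1,4-elimination across the ring).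

Before any calculation, what might one say from these structures? The forecaster expected a noticeably uphill step with a high barrier, since two strong carbon-hydrogen bonds would be given up to make one hydrogen molecule. The forecaster reasoned that the hydrogens would have to separate from carbon before they came close enough to bond, and it expected H3-C3 to change before H3-H8. For an uphill step the transition state should lie past the midpoint, and the forecaster concluded that it would be central. The forecaster assumed a single transition state with no intermediate, and it concluded that the path would run in one stage.

Now let us walk along the path. In what follows, energies are given in electronic energy at B3LYP-D3(BJ)/def2-SVP in the gas phase, unless something else is named, and a barrier is counted from the minimum at the reactant end of the path. Likewise, the bond orders are of Wiberg's kind, in the IAO basis and the charges are IAO charges.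

Look at H3 and H8 on their carbons, C3 and C8. 1% into the stretch of the path in which the bonds change, the electronic energy at B3LYP-D3(BJ)/def2-SVP in the gas phase stands at 22.5 kcal/mol above the minimum at the reactant end of the path; H3-H8 is 1.67 Å long (bond order 0.04), H3-C3 is 1.17 Å long (0.87), C8-H8 is 1.17 Å long (0.87).

Where does the transition state lie? The transition state comes at 37% of the stretch of the path in which the bonds change.

How high is the climb to it? The calculation gives a 54.7 kcal/mol barrier in electronic energy above the minimum at the reactant end of the path at ωB97M-V/def2-TZVP//B3LYP-D3(BJ)/def2-SVP in the gas phase. Beside that stands a 51.6 kcal/mol barrier in electronic energy above the minimum at the reactant end of the path at B3LYP-D3(BJ)/def2-SVP in the gas phase. The blind forecast of 50.0 kcal/mol for the barrier in electronic energy above the minimum at the reactant end of the path at B3LYP-D3(BJ)/def2-SVP in the gas phase was 1.6 kcal/mol too low, which counts as a hit.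

The blind forecast that the transition state would be central holds: the three forming and breaking bonds have made 48% of their change in bond order at the transition state, on average: by that measure (under 40% early, over 60% late) it is central; where it lies on the way, in per cent of the stretch, is another measure.

Do the bonds to H3 change one after the other? The blind forecast that H3-C3 would change before H3-H8 along the path does not hold: along the path H3-C3 and H3-H8 change together.

And how do the two carbon-hydrogen bonds, H3-C3 and C8-H8, compare along the way? Along the path H3-C3 and C8-H8 change together.

Concerning the shape of the path, the blind forecast that the path would run in one stage holds: the path runs in one stage.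

Then look again at H3-H8, H3-C3 and C8-H8. 49% into the stretch of the path in which the bonds change, the electronic energy at B3LYP-D3(BJ)/def2-SVP in the gas phase stands at 48.4 kcal/mol above the minimum at the reactant end of the path; H3-H8 is 0.91 Å long (bond order 0.63), H3-C3 is 1.65 Å long (0.28), C8-H8 is 1.64 Å long (0.28).

At 49% of that stretch the path is not yet at its end: the energy there lies 34.3 kcal/mol above the minimum at the product end of the path. The calculation finds a reaction energy of 14.1 kcal/mol in electronic energy between the minima at the two ends of the path at B3LYP-D3(BJ)/def2-SVP in the gas phase.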